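Everything starts from one drawing: `C[Si](C)(C)C[C:5]1=[CH:2][CH:1]=[CH:3][CH2:8][S:9]1>>C[Si](C)(C)C[C:5](/[CH:2]=[CH:1]\[CH:3]=[CH2:8])=[S:9]`. The forecaster reasoned at once that carbon-sulfur bonds are long and weak beside carbon-carbon bonds, so the barrier should stay below that of a carbocyclic analogue.

Before that thought is weighed, what does the drawing itself say? The ring on the left has six atoms: S9, C5, C2, C1, C3 and C8. Double bonds join C5 to C2 and C1 to C3. C8 is a saturated methylene carbon, S9 is bonded to both C8 and C5, and the trimethylsilylmethyl group stands on C5. On the right the ring is gone. S9-C8 breaks, and it is the one bond that the drawing removes. C8-C3, C1-C2 and S9-C5 each rise to a double bond, while C3-C1 and C2-C5 each drop to a single bond. The step drawn here, read from left to right, is a six-electron ring opening of a 2H-thiopyran, in which the bond from sulfur to the saturated ring carbon breaks, to an open-chain thiocarbonyl compound with a cis middle double bond.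

What else would someone with only these structures weigh? The forecaster reasoned that a thiocarbonyl product is a weak pi system, and it concluded that the ring would be the favoured side. The forecaster argued that an uphill opening would keep the barrier from being very small. The forecaster expected the silicon to stabilize positive polarization on C5 and to lower the barrier a little. The forecaster reasoned from these arguments to a single figure for the barrier.

And the geometry of the saddle point? The forecaster pictured the breaking bond there as stretched past its normal length and short of separation. It guessed a distance for S9-C8 accordingly. The forecaster judged the sigma bond to be partly broken and the pi reorganization partly advanced at that point. The forecaster judged the uphill character to be moderate, so it concluded that the transition state would be central.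

Now the calculation, one question at a time. Does anything stand between the ring and the open chain? The path has a single stage. What do the energies rest on? Unless something else is named, barriers are counted from the reactant at its lowest located minimum and given in free energy (harmonic, 1 M), in the gas phase, at PBE0-D3(BJ)/def2-SVP//B3LYP-D3(BJ)/def2-SVP. What does the whole passage from ring to open chain cost? The step carries a 15.5 kcal/mol reaction energy at PBE0-D3(BJ)/def2-SVP//B3LYP-D3(BJ)/def2-SVP in the gas phase, in free energy (harmonic, 1 M), between the reactant and the product, each at its lowest located minimum.

How high is the saddle point, and how much does that answer depend on the method asked? One set of structures, the saddle point and the minima on both sides as optimised at B3LYP-D3(BJ)/def2-SVP, gives a barrier in free energy (harmonic, 1 M) above the reactant at its lowest located minimum in the gas phase of 23.3 kcal/mol at B3LYP-D3(BJ)/def2-SVP, 23.6 kcal/mol at B3LYP-D3(BJ)/def2-TZVP, 28.6 kcal/mol at PBE0-D3(BJ)/def2-TZVP, 30.7 kcal/mol at ωB97M-V/def2-TZVP and 27.6 kcal/mol at PBE0-D3(BJ)/def2-SVP. The blind forecast of 27.0 kcal/mol for the barrier in free energy (harmonic, 1 M) above the reactant at its lowest located minimum at PBE0-D3(BJ)/def2-SVP//B3LYP-D3(BJ)/def2-SVP in the gas phase turned out 0.6 kcal/mol too low, which counts as a hit.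

A sceptic would next ask whether the surrounding medium moves anything. The barrier, counted from the reactant at its lowest located minimum, moves by 0.5 kcal/mol on the way from the gas phase into a conductor-like polarizable continuum model of acetonitrile, at B3LYP-D3(BJ)/def2-SVP, in electronic energy: the two values count as about the same. The barrier, counted from the reactant at its lowest located minimum, moves by 0.2 kcal/mol on the way from the gas phase into a conductor-like polarizable continuum model of toluene, at B3LYP-D3(BJ)/def2-SVP, in electronic energy: the two values count as about the same.

Then the bond that breaks: how far apart are its two atoms at the top of the climb? The optimised structures have S9-C8 measuring 1.83 Å at the reactant end of the path and S9-C8 measuring 2.60 Å at the transition state. The forecast of 2.35 Å for S9-C8 turned out 0.25 Å too short.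

A distance does not yet tell how much of a bond is left, and for that a measure has to be named: by bond order is meant the Wiberg bond order in the IAO basis, by charge the IAO charge, at B3LYP-D3(BJ)/def2-SVP. What happens on the two atoms that part? Sulfur goes from 0.15 e on S9 at the reactant end of the path to -0.10 e on S9 at the transition state. Its partner goes from -0.31 e on C8 at the reactant end of the path to -0.21 e on C8 at the transition state.

How far has each bond come at the saddle point? The bond that breaks shows S9-C8 with a bond order of 0.31. Three further bonds show S9-C5 with a bond order of 1.50, C8-C3 with a bond order of 1.57 and C1-C2 with a bond order of 1.50. Two further bonds show C3-C1 with a bond order of 1.31 and C2-C5 with a bond order of 1.29. S9-C8 stands at 74% of its change in bond order. The blind forecast that the transition state would be central does not hold: this is a late transition state.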